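Start with the two partners as drawn. In the dipole `COC(=O)C[N+:2](=[CH2:3])[O-:5]`, N2 carries a methylene with a methyl ester on it, C3 is a bare methylene end, and O5 bears the formal negative charge. In the alkyne `Fc1cccc([C:4]#[CH:7])c1`, C4 carries a phenyl ring with fluorine in the meta position, and C7 carries a single hydrogen. C3 has nothing on it apart from its two hydrogens, and the ester group stays one carbon away from N2.

The alkyne has two different ends, so the partners can line up in two ways. In the path called substituted carbon at oxygen, C3 bonds to C7 and O5 bonds to C4: `COC(=O)C[N+:2](=[CH2:3])[O-:5].Fc1cccc([C:4]#[CH:7])c1>>COC(=O)C[N:2]1[CH2:3][CH:7]=[C:4](c2cccc(F)c2)[O:5]1`. That places the aryl-bearing carbon beside oxygen in the ring. In the path called substituted carbon at carbon, C3 bonds to C4 and O5 bonds to C7: `COC(=O)C[N+:2](=[CH2:3])[O-:5].Fc1cccc([C:4]#[CH:7])c1>>COC(=O)C[N:2]1[CH2:3][C:4](c2cccc(F)c2)=[CH:7][O:5]1`. Here the aryl-bearing carbon ends up beside C3. Either way two new bonds form, a ring of five atoms closes, C3-N2 drops to a single bond, and C4-C7 drops from a triple to a double bond. The two products differ only in which way round the alkyne carbons sit in the ring.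

The forecaster reasoned that electronics would decide the matter at the unsubstituted C3. It reasoned that O5 would be the electron-rich end of the dipole and that C3 would be the electrophilic end. It expected C3 to reach toward C7, where the alkyne's filled orbital should have its larger lobe. O5 should then close onto C4, since the aryl ring could spread partial positive charge from there. The other arrangement would leave the aryl ring unable to help. The forecaster expected that the substituted carbon at oxygen path would have the lower barrier, with a gap that should be electronic in origin.

Unless something else is named, barriers are counted from the separated molecules and given in electronic energy, in the gas phase, at ωB97M-V/def2-TZVP//B3LYP-D3(BJ)/def2-SVP. The blind forecast that the substituted carbon at oxygen path would have the lower barrier holds: the barrier in electronic energy above the separated molecules at ωB97M-V/def2-TZVP//B3LYP-D3(BJ)/def2-SVP in the gas phase on the substituted carbon at carbon path, 10.6 kcal/mol, is higher than that on the substituted carbon at oxygen path, 9.2 kcal/mol. For the size of the separation, the blind forecast of 2.5 kcal/mol for the gap by which the substituted carbon at oxygen path would lie below the other, both barriers taken in electronic energy above the separated molecules at ωB97M-V/def2-TZVP//B3LYP-D3(BJ)/def2-SVP in the gas phase, came out 1.1 kcal/mol too large, which counts as a hit.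

Now to the transition states, where the reacting atoms form a ring of five atoms on each path. Bond orders are Wiberg bond orders in the IAO basis, at B3LYP-D3(BJ)/def2-SVP. The optimised structure for the substituted carbon at oxygen path has C3-C7 at 2.16 Å and O5-C4 at 2.27 Å at the transition state of the substituted carbon at oxygen path. The substituted carbon at carbon path brings a different pair of bonds into play, and its structure has C3-C4 at 2.27 Å and O5-C7 at 2.04 Å at the transition state of the substituted carbon at carbon path. O5-C7 and C3-C4 are about equally far along at the transition state of the substituted carbon at carbon path.

Setting the two routes against each other, the substituted carbon at oxygen path is favoured over the substituted carbon at carbon path, of the paths computed, and the barrier in electronic energy above the separated molecules at ωB97M-V/def2-TZVP//B3LYP-D3(BJ)/def2-SVP in the gas phase of the substituted carbon at oxygen path lies 1.4 kcal/mol below that of the substituted carbon at carbon path.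

How evenly do the two new bonds form in each structure? The synchronicity at the transition state of the substituted carbon at carbon path, 0.98, is larger than that at the transition state of the substituted carbon at oxygen path, 0.80. And how far have they come? The mean share of their change in bond order that the two forming bonds have made at the transition state of the substituted carbon at carbon path, 31%, and that at the transition state of the substituted carbon at oxygen path, 29%, are about the same. The transition state is early in both paths.

Beyond the transition states stand the products `COC(=O)CN1CC=C(c2cccc(F)c2)O1` and `COC(=O)CN1CC(c2cccc(F)c2)=CO1`. For these two, the reaction energy in electronic energy between the separate, relaxed molecules of the two sides at ωB97M-V/def2-TZVP//B3LYP-D3(BJ)/def2-SVP in the gas phase on the substituted carbon at oxygen path, -56.1 kcal/mol, is lower than that on the substituted carbon at carbon path, -53.9 kcal/mol. One last pair of barriers belongs here: the barrier in electronic energy above the separated molecules at B3LYP-D3(BJ)/def2-SVP in the gas phase on the substituted carbon at carbon path, 4.7 kcal/mol, is higher than that on the substituted carbon at oxygen path, 2.9 kcal/mol.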